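Let us begin at the reactant end of the path and put the step on the board: `CCOC(=O)[C:3]#[N+:2][S-:9].Fc1ccc([CH:7]=[O:8])cc1>>CCOC(=O)[C:3]1=[N:2][S:9][O:8][C@H:7]1c1ccc(F)cc1`. On the left we have an ethyl ester whose carbonyl carbon is joined to C3. C3 carries a triple bond to N2, N2 bears the formal positive charge and is joined to S9, and S9 bears the formal negative charge. The second partner is an aromatic aldehyde: C7 is doubly bonded to O8 and joined to a benzene ring, with fluorine on the ring carbon opposite.

The step drawn here, read from left to right, is a 1,3-dipolar cycloaddition of a nitrile sulfide to a carbonyl group. This way round is one of two ways in which these two partners could add; calculation alone does not settle which way such partners take in an experiment.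

Now we read across the arrow, atom by atom. Two bonds form: C3-C7 and S9-O8. C7-O8 drops to a single bond. C3-N2 is drawn triple on the left and double on the right. The ester group stays on C3, and C7 keeps its hydrogen and its fluorinated ring. The drawing also gives C7 a defined configuration. Where the left side shows two separate molecules, the right side shows one. Every atom on the left turns up on the right. The drawn product holds a five-membered ring with one nitrogen, one sulfur, one oxygen and two carbons.

We need two conventions on the board. For the energies, here the level is B3LYP-D3(BJ)/def2-SVP in the gas phase, energies are told in electronic energy and a barrier is measured from the complex of the two partners, save where something else is named. For the bonds, the bond orders are of Wiberg's kind, in the IAO basis.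

We look at C3 and C7, and at S9 and O8: the point at 1% of the stretch of the path in which the bonds change has an electronic energy at B3LYP-D3(BJ)/def2-SVP in the gas phase of 6.7 kcal/mol above the complex of the two partners, with 2.56 Å for C3-C7 (bond order 0.05), 2.81 Å for S9-O8 (0.04).

Where on this path does the transition state lie? The transition state is reached at 52% of the stretch of the path in which the bonds change. How far have the two forming bonds come there, in bond order? The two forming bonds have made 42% of their change in bond order at the transition state, on average: by that measure (under 40% early, over 60% late) it is central; where it lies on the way, in per cent of the stretch, is another measure. And how high is that saddle point? The calculation gives a barrier of 19.4 kcal/mol above the complex of the two partners, in electronic energy at B3LYP-D3(BJ)/def2-SVP in the gas phase. Beside it stands a barrier of 20.3 kcal/mol above the complex of the two partners, in electronic energy at ωB97M-V/def2-TZVP//B3LYP-D3(BJ)/def2-SVP in the gas phase.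

We go on along the path and read C3 and C7, S9 and O8 once more: the point at 76% of the stretch of the path in which the bonds change has an electronic energy at B3LYP-D3(BJ)/def2-SVP in the gas phase of 11.2 kcal/mol above the complex of the two partners, with 1.65 Å for C3-C7 (bond order 0.83), 2.18 Å for S9-O8 (0.60).

The point at 76% of that stretch is not the path's end: its energy stands 18.8 kcal/mol above the minimum at the product end of the path. The step carries a reaction energy that comes to -7.6 kcal/mol between the minima at the two ends of the path, in electronic energy at B3LYP-D3(BJ)/def2-SVP in the gas phase. B3LYP-D3(BJ)/def2-SVP puts this step's reaction energy too high: on the same geometries ωB97M-V/def2-TZVP gives -23.2 kcal/mol.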